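On seeing the two molecules, the forecaster thought of an alkynyl group handed across a ring of four atoms. What do the drawings themselves say? Partner A is `[H]/N=[C:4](/C)[C:6]#C`, which bears C4 and C6, and partner B is `C[CH:3]=[O:1]`, which bears O1 and C3. In the product `[H]/N=[C:4](/C)[O:1][C@H:3](C)[C:6]#C` the alkynyl carbon C6 is attached to the former aldehyde carbon C3, and the former aldehyde oxygen O1 is attached to the imine carbon C4. Reading bond by bond: C6-C3 forms, C4-O1 forms, C4-C6 breaks. The reacting atoms C4, C6, C3 and O1 close a ring of four atoms at the transition state.

How costly should such an exchange be? The forecaster reasoned that swapping a sigma bond across a pi bond within so small a ring would suffer from poor orbital phasing and an awkward geometry. It thought that the alkynyl group could bridge two carbons with some ease, and that the nitrogen lone pair would push electron density toward C4 as the alkynyl group leaves. The forecaster judged the aldehyde carbon to be a mediocre electrophile, and it judged the alkynyl fragment to be a poor migrating group in the absence of a metal. The barrier was therefore expected to be a demanding one.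

What of the geometry? The forecaster expected the departing bond from C4 to be stretched clearly past a normal single bond without being severed, since it thought that the nitrogen would steady the positive character growing on C4. The new bond from C6 to C3 should, in the forecaster's view, be the longer of the two, since the forecaster pictured the bridging carbon as still partly tied to C4. The forecaster assumed that a release of energy would pull the saddle toward the reactants, and it assumed that poor overlap would push it back. Its guess for the position of the transition state was the middle of the path.

What has to be known first is where the atoms stand at the saddle point. For the new carbon-carbon contact, the optimised structure has a C6-C3 distance of 1.68 Å at the transition state, against a C6-C3 distance of 1.47 Å at the product end of the path. On this distance, the blind forecast of 2.15 Å for C6-C3 at the transition state was 0.47 Å too long. The next thing to ask about is the bond that gives way. It begins with a C4-C6 distance of 1.45 Å at the reactant end of the path, and at the saddle the geometry shows a C4-C6 distance of 1.82 Å at the transition state. The forecast of 1.95 Å for C4-C6 was 0.13 Å too long, which counts as a hit. The guess that C6-C3 would be the longer of these two bonds at the saddle did not hold. The remaining contact of the ring is the one to oxygen, for which the calculation finds a C4-O1 distance of 1.98 Å.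

Distances alone do not tell how far each bond has travelled; a measure of bonding is needed, and a convention for it: by bond order is meant the Wiberg bond order in the IAO basis, by charge the IAO charge, at B3LYP-D3(BJ)/def2-SVP. With that fixed, C6-C3 stands at 66% of its change in bond order at the transition state, and C4-C6 stands at 54% of its change in bond order. For the contact to oxygen, C4-O1 stands at 29% of its change in bond order. Between the two forming bonds, C6-C3 is further along than C4-O1 at the transition state. Across the whole set, the three forming and breaking bonds have made 50% of their change in bond order on average at the transition state. As to where the saddle lies on the path, the blind forecast that the transition state would be central holds: the saddle point is central.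

How high is the climb, and from where is it counted? The convention comes before any energy: the level is ωB97M-V/def2-TZVP//B3LYP-D3(BJ)/def2-SVP in the gas phase and the energies are given in electronic energy, unless something else is named; a barrier is counted from the complex of the two partners. What does it cost to bend each molecule into its shape at the saddle? In the decomposition, the 42.8 kcal/mol of electronic energy to distort partner A, the 24.8 kcal/mol of electronic energy to distort partner B and the electronic interaction energy of -1.0 kcal/mol between them add up to the barrier of 66.6 kcal/mol in electronic energy above the separated molecules at B3LYP-D3(BJ)/def2-SVP in the gas phase. The end of the path is reached with a reaction energy in electronic energy between the minima at the two ends of the path at ωB97M-V/def2-TZVP//B3LYP-D3(BJ)/def2-SVP in the gas phase that comes to -11.1 kcal/mol. Counted from the complex, the step has a barrier in electronic energy above the complex of the two partners at ωB97M-V/def2-TZVP//B3LYP-D3(BJ)/def2-SVP in the gas phase that comes to 75.5 kcal/mol. Against that figure, the blind forecast of 39.0 kcal/mol for the barrier in electronic energy above the complex of the two partners at ωB97M-V/def2-TZVP//B3LYP-D3(BJ)/def2-SVP in the gas phase was 36.5 kcal/mol too low.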